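`COC(=O)C[C:9]#[N+:2][S-:4].O=C[CH:8]=[CH2:6]`

Which bonds have to be made and broken between C9, C6, S4 and C8? You read that off the drawing: `COC(=O)C[C:9]#[N+:2][S-:4].O=C[CH:8]=[CH2:6]>>COC(=O)C[C:9]1=[N:2][S:4][C@H:8](C=O)[CH2:6]1`. As drawn, from left to right, this step is a 1,3-dipolar cycloaddition of a nitrile sulfide to an alkene.

What are the two molecules on the left? The first is the nitrile sulfide `COC(=O)C[C:9]#[N+:2][S-:4]`, in which C9 is triple-bonded to N2, N2 carries a formal positive charge and S4 carries a formal negative charge. The second is acrolein `[CH2:6]=[CH:8]C=O`, whose double bond C6-C8 has C6 as its methylene end.

And on the right? You find one molecule, `COC(=O)C[C:9]1=[N:2][S:4][C@H:8](C=O)[CH2:6]1`, with a ring of five atoms: C9, N2, S4, C8 and C6.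

What is new in it? C9-C6 forms, joining the nitrile carbon to the methylene end, and S4-C8 forms, joining the sulfur to the inner alkene carbon. What is gone? C6-C8 drops to a single bond, and C9-N2, triple on the left, is drawn double on the right. The formal charges on N2 and S4 are gone as well.

What sits at the reacting atoms? C9 bears a methylene group carrying the methyl ester, and C8 bears the aldehyde group. On the product side, C8 is a stereocentre, drawn with one defined configuration.

In this class two molecules become one; for both reaction energies the reactant side's energy is taken off the product side's: a difference between the separate, relaxed molecules of the two sides; geometries, harmonic frequencies and energies are all computed at B3LYP-D3(BJ)/def2-SVP in the gas phase; each species counts as an ideal gas at 1 atm, 298.15 K. This step has an electronic reaction energy of -47.0 kcal/mol; in free energy it stands at -29.7 kcal/mol: a correction of +17.3 kcal/mol. +14.8 kcal/mol is the entropy term by itself: two freely moving molecules have become one, which trades translation and rotation for vibration; the rest of the correction, +2.5 kcal/mol, is zero-point energy and thermal enthalpy. Over 22,021 computed steps of every class in which two molecules become one (up to 28 non-hydrogen atoms), the corrections have their median at +18.1 kcal/mol; +16.1 kcal/mol to +19.7 kcal/mol holds four in five; for a step whose class is not counted, that gives: electronic reaction energy plus 18.1 kcal/mol, margin 2.0 kcal/mol. That count is mostly of cycloadditions, though, and a whole class of any kind can lie outside its margin, often at about 15 kcal/mol. Set apart as this class, 792 counted steps show a median correction of +17.5 kcal/mol, with +16.2 kcal/mol to +18.8 kcal/mol for four in five; this step lies inside that range. With the class known, add 17.5 kcal/mol to a further step's electronic reaction energy to get the one in free energy, with a margin of 1.3 kcal/mol, as far as that range reaches from the median; such a margin covers the correction alone and says nothing of how accurate either reaction energy is. On this step, by the count of molecules alone, -47.0 kcal/mol plus 18.1 kcal/mol gives -28.9 kcal/mol, 0.8 kcal/mol from the computed -29.7 kcal/mol: inside the count's margin of 2.0 kcal/mol. The class's rule yields -47.0 kcal/mol plus 17.5 kcal/mol, that is -29.5 kcal/mol, and leaves 0.2 kcal/mol to the computed -29.7 kcal/mol: inside the class's margin of 1.3 kcal/mol; on this step the class's rule is the closer of the two. On the same geometries the more reliable ωB97M-V/def2-TZVP gives this step an electronic reaction energy of -54.3 kcal/mol.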